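`CCC[C:5]#[N+:1][S-:3].C[C:6](C)=[CH2:8]>>CCC[C:5]1=[N:1][S:3][CH2:8][C:6]1(C)C`

`CCC[C:5]#[N+:1][S-:3].C[C:6](C=O)=[CH2:8]>>CCC[C:5]1=[N:1][S:3][CH2:8][C@@:6]1(C)C=O`

Each of the two reactions drawn here, read from left to right, is a 1,3-dipolar cycloaddition of a nitrile sulfide to an alkene.

The single change between the two reactions lies on C6 of the alkene: the methyl member carries a methyl group at the position where the formyl member carries a formyl group. Each alkene has one further methyl group on C6, and its other alkene carbon, C8, is a methylene end. The nitrile sulfide is the same in the methyl member and the formyl member: a propyl chain on C5, C5 triply bonded to N1, and N1 bonded to S3, with a formal positive charge on N1 and a formal negative charge on S3. In both members C5-C6 forms and S3-C8 forms, joining the two ends of the nitrile sulfide to the two ends of the alkene. C6-C8 drops to a single bond, and C5-N1, drawn triple on the left, is drawn double on the right. Every pair of atoms bonded on the left stays bonded on the right. The varied group stands directly on C6, an atom of the new bond C5-C6, and stays there in the product. Each product contains a five-membered ring of three carbons, one nitrogen and one sulfur. The ring runs through C5, N1, S3, C8 and C6, with the propyl chain on C5. C6 bears two methyl groups in the methyl member's product, and one methyl and one formyl group in the formyl member's product.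

One set of geometries, from B3LYP-D3(BJ)/def2-SVP, serves both levels; gaps of 1.0 kcal/mol or less are left uncalled; the numbers compared are electronic energies in the gas phase; the two barriers have one kind of zero: the separated molecules.

At M06-2X/def2-TZVP, the methyl member has a barrier of 15.1 kcal/mol and the formyl member one of 4.8 kcal/mol; the formyl member's is the lower by 10.3 kcal/mol.

The barriers at ωB97M-V/def2-TZVP are 13.6 kcal/mol for the methyl member and 3.7 kcal/mol for the formyl member, a gap of 9.9 kcal/mol with the formyl member as the lower.

Between M06-2X/def2-TZVP and ωB97M-V/def2-TZVP the two barriers move by -1.5 kcal/mol (the methyl member) and -1.1 kcal/mol (the formyl member); the gap between the two, counted as the formyl member's barrier less the methyl member's, changes from -10.3 kcal/mol to -9.9 kcal/mol, by 0.4 kcal/mol.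

Over 1,039 counted pairs, made of 586 reactions of this class, a barrier's move has a median size of 1.3 kcal/mol, a gap's move one of 0.3 kcal/mol, and eight of ten gaps move by no more than 0.5 kcal/mol; where the gap is called at M06-2X/def2-TZVP, in 696 pairs, the order holds at ωB97M-V/def2-TZVP in 641, turns in none and is too close to call in 55; this pair is one of those counted.

When a further pair of the class is taken up, the gap at M06-2X/def2-TZVP stands for the gap at ωB97M-V/def2-TZVP, give or take 0.5 kcal/mol in eight cases of ten; the barriers themselves move at least twice as far: 1.3 kcal/mol in the median against 0.3 kcal/mol; none of these numbers says how accurate either level is.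

For this pair the gap's move is 0.4 kcal/mol: within the 0.5 kcal/mol of eight in ten; the formyl member has the lower barrier at M06-2X/def2-TZVP and at ωB97M-V/def2-TZVP alike: the order holds.

How often such an estimate holds was counted on some computed cases of the class; for further cases it may hold less often.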